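Which bonds have to be made and broken in `CC[B@H-:8](C)[N+:1](C)=[CH2:6]>>CC[B:8](C)[N:1](C)[CH3:6]`, and what does each side of this step hold?

The new bond is H8-C6, and the bond that is lost is B8-H8. As drawn, from left to right, this step is a hydride shift from boron to carbon in the Lewis adduct of a borane and an imine. The step starts from the Lewis adduct of the borane and the imine, and the B-N bond stays; the saddle point and the path are computed here for that adduct alone, in the gas phase.

The left side is one molecule with two formal charges, negative on B8 and positive on N1. B8 bears an ethyl group, a methyl group and H8, its one hydrogen. N1 bears a methyl group. C6 is a methylene end with two hydrogens of its own, joined to N1 by a double bond. The right side is also one molecule, and no atom in it has a formal charge. C6 carries three hydrogens, the former H8 among them, which makes it a methyl group on N1. C6-N1 drops to a single bond. B8 has three bonds on this side, where it had four on the left.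

For both reaction energies the reactant side's energy is taken off the product side's: a difference between the reactant and the product, each at its lowest located minimum; the level is B3LYP-D3(BJ)/def2-SVP in the gas phase, for geometries and harmonic frequencies too; throughout this class one molecule becomes another. This step's reaction energy: -34.1 kcal/mol in electronic energy, -32.4 kcal/mol with zero-point energy; the correction is +1.7 kcal/mol. Zero-point energy is what vibrations hold even at absolute zero; no molecule is gained or lost here, so the correction reflects stiffer or softer vibrations, not more or fewer of them. Class aside, over 14,077 computed steps in which one molecule becomes another, none larger than 26 non-hydrogen atoms, the correction has a median of 0.0 kcal/mol, and four in five lie between -0.9 kcal/mol and +1.8 kcal/mol; without a class to go by, the estimate is the electronic reaction energy itself, give or take 1.8 kcal/mol. Within the class, over 90 counted steps, the correction has its median at +1.8 kcal/mol; +1.1 kcal/mol to +2.8 kcal/mol holds four of five; this step's own correction lies inside that range. With the class known, add 1.8 kcal/mol to a further step's electronic reaction energy to get the one with zero-point energy, with a margin of 1.0 kcal/mol, as far as that range reaches from the median; both margins are on the correction between the two kinds of energy, neither on the level's own error. Worked on this step, the rule by the count of molecules keeps -34.1 kcal/mol; computed: -32.4 kcal/mol; 1.7 kcal/mol apart, inside the count's margin of 1.8 kcal/mol. By the class's rule the estimate is -34.1 kcal/mol plus 1.8 kcal/mol, or -32.3 kcal/mol: a gap of 0.1 kcal/mol to the computed -32.4 kcal/mol, inside that rule's margin of 1.0 kcal/mol; of the two the class's rule lands nearer.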